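`C[C@H:9]1[CH:6]=[CH:3][CH2:8][S@@:5](=O)[O:4]1`

The two bonds to be broken are C8-S5 and C9-O4, in the reaction `C[C@H:9]1[CH:6]=[CH:3][CH2:8][S@@:5](=O)[O:4]1>>C/[CH:9]=[CH:6]/[CH:3]=[CH2:8].O=[S:5]=[O:4]`. As drawn, from left to right, this step is a retro-hetero-Diels-Alder loss of sulfur dioxide from a sultine to a diene. The reactant is a six-membered ring of S5, O4, C9, C6, C3 and C8, with C3-C6 as its one carbon-carbon double bond. The product side joins no new pair of atoms: the ring has come apart into two molecules. One is an open-chain diene of five carbons; the other is sulfur dioxide, built from S5, O4 and the exocyclic oxygen of S5. In the diene, C8-C3 rises to a double bond, as does C6-C9, and C3-C6 drops to a single bond. In sulfur dioxide, O4-S5 rises to a double bond. In the ring, S5 is a stereocentre, as is C9, which carries a methyl group and one hydrogen; C8 is a methylene group. The C6-C9 double bond is drawn trans. All energies are electronic energies in the gas phase; each reaction energy is taken between the separate, relaxed molecules of the two sides; both levels are run on one set of geometries, from B3LYP-D3(BJ)/def2-SVP. This step's reaction energy reads 14.5 kcal/mol at B3LYP-D3(BJ)/def2-SVP and 9.0 kcal/mol at ωB97M-V/def2-TZVP; that is a shift of -5.5 kcal/mol. In this class, with 326 steps counted, shifts run from -6.9 kcal/mol to -4.1 kcal/mol in eight cases of ten, with a median of -5.8 kcal/mol; this step is among those counted and lies inside that span. For a further step of this class, the reaction energy at ωB97M-V/def2-TZVP is estimated as the one at B3LYP-D3(BJ)/def2-SVP less 5.8 kcal/mol; the margin is 1.7 kcal/mol, as far as that span reaches from the median; the margin is on the shift between the two levels alone, not on how accurate either level is. Worked on this step, 14.5 kcal/mol less 5.8 kcal/mol makes 8.7 kcal/mol, against 9.0 kcal/mol at ωB97M-V/def2-TZVP; 0.3 kcal/mol apart, inside the margin.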